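In the reactant, `C[C@H:7]1[CH:6]=[C:2](Oc2ccccc2)[O:3]1`, C7 carries a methyl group and one hydrogen and is the one stereogenic carbon of the molecule. Its neighbour C6 carries one hydrogen. C2 carries a phenoxy group, attached through the phenoxy oxygen, and is joined to C6 by the drawn double bond. O3 has no substituent of its own: it is bonded to C2 on one side and to C7 on the other. C2 therefore bears two oxygen atoms, O3 inside the ring and the phenoxy oxygen outside it. The molecule is a four-membered ring of three carbon atoms and one oxygen atom, with a methyl group and a phenoxy group as its two substituents.

The reaction opens this ring. O3-C7 breaks, O3-C2 rises to a double bond, C6-C7 rises to a double bond, and C2-C6 drops to a single bond. The former ring atoms stay connected as an open chain that runs from C7 through C6 and C2 to O3.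

The product, `C/[CH:7]=[CH:6]/[C:2](=[O:3])Oc1ccccc1`, is an open-chain phenyl ester with an alkene in its chain. O3 ends up as the carbonyl oxygen of the ester group at C2. The phenoxy group remains on C2, and its oxygen is the second oxygen of that ester group. The methyl group remains on C7, which is now an alkene carbon with one hydrogen. C6 keeps its hydrogen and links the alkene to C2. The stereogenic carbon of the reactant is gone, and the product is drawn with the methyl group and C2 on opposite sides of the alkene. The phenyl ring is drawn unchanged on both sides of the reaction.

This reaction's class has a card, which rests on 54 reactions of our own computing; each is, as drawn, a four-electron ring opening of a 2H-oxete, and has a path that joins its two ends; all of them are computed here along the path that forms the new stereogenic double bond in the (E) form, start from a 2H-oxete with two groups, one of them a methyl group, and have 10 to 16 non-hydrogen atoms in all. At ωB97M-V/def2-TZVP//B3LYP-D3(BJ)/def2-SVP in the gas phase, all energies are electronic; a barrier counts from the minimum at the reactant end of the path. The card's barriers have a median of 24.9 kcal/mol; eight of ten lie between 18.9 kcal/mol and 26.8 kcal/mol. As an estimate for a member left out, the median of the others has a mean absolute error of 2.8 kcal/mol; for 56% of the members it lies within two kcal/mol. The card's estimate for this reaction, made without it, comes to 24.9 kcal/mol. Computed for this reaction itself, the barrier is 20.0 kcal/mol. Among the card's barriers this one lies inside the span that holds eight of ten. The estimate came out 4.9 kcal/mol too high, a miss larger than the card's mean error of 2.8 kcal/mol. At the saddle point, for O3-C7 eight of ten of the card's reactions have 1.96 Å to 2.07 Å, the card estimates 1.98 Å, and the calculation gives 1.95 Å. The saddle point is central, judged by how far the bond changes have come.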